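`C/[C:1](=[CH:4]/[CH-:7][N+:5](C(F)F)=[CH2:9])[CH3:10]`

How far has H10 travelled from C10 toward C9 when the saddle point is reached? Look at the drawing with me: `C/[C:1](=[CH:4]/[CH-:7][N+:5](C(F)F)=[CH2:9])[CH3:10]>>C[C:1](/[CH:4]=[CH:7]\[N:5](C(F)F)[CH3:9])=[CH2:10]`. The step drawn here, read from left to right, is a [1,6] shift of hydrogen from a methyl group, cis to the dipole on the far carbon of the vinyl group, to the methylene end of a vinyl azomethine ylide, giving an N-methyl-1-aminodiene.

What has to change? One bond forms, H10-C9, and one breaks, H10-C10. Now follow the chain that links those two carbons. C10 is one of two methyl groups on C1. N5 carries the difluoromethyl group and the formal positive charge, and C7 carries the formal negative one. As you go from left to right, C10-C1 rises to a double bond, C1-C4 drops to a single bond, C4-C7 rises to a double bond, and N5-C9 drops to a single bond. So you have three things to ask: where does H10 stand at the transition state, how far has each bond come, and how high is the climb?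

Start with the geometry. The optimised saddle point has 1.61 Å for H10-C9 and 1.22 Å for H10-C10 at the transition state. For scale, the ends of the path offer an H10-C10 distance of 1.12 Å at the reactant end of the path and an H10-C9 distance of 1.10 Å at the product end of the path.

Next, the bond changes, and here you need a convention: charges are IAO charges and bond orders are Wiberg bond orders in the IAO basis, at B3LYP-D3(BJ)/def2-SVP. In the calculation, H10-C9 has made 24% of its change in bond order at the transition state, and H10-C10 has made 25% of its change in bond order. Which of the two has come further? At the transition state, H10-C10 and H10-C9 are about equally far along. The structure also has a synchronicity of 0.98 at the transition state.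

What about the chain itself? The saddle point shows a C1-C4 bond order of 1.48 at the transition state and a C4-C7 bond order of 1.39.

What charge does H10 carry while it moves? You find H10 with a charge of 0.13 e at the reactant end of the path and H10 with a charge of 0.14 e at the transition state.

Where does this point lie between reactant and product? This is an early transition state, and the path has a single stage.

Now the energy. Unless something else is named, barriers are counted from the minimum at the reactant end of the path and given in electronic energy, in the gas phase, at ωB97X-D/def2-TZVP//B3LYP-D3(BJ)/def2-SVP. How high is the climb? In the calculation, with the saddle point and the minima on both sides kept as optimised at B3LYP-D3(BJ)/def2-SVP, the barrier in electronic energy above the minimum at the reactant end of the path in the gas phase comes to 1.5 kcal/mol at B3LYP-D3(BJ)/def2-SVP, 3.2 kcal/mol at M06-2X/6-311+G(d,p), 2.4 kcal/mol at M06-2X/6-31G(d), 2.7 kcal/mol at ωB97X-D/6-311+G(d,p) and 3.2 kcal/mol at ωB97X-D/def2-TZVP.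

And where does the step end? The computed path closes with a -34.5 kcal/mol reaction energy between the minima at the two ends of the path, in electronic energy at ωB97X-D/def2-TZVP//B3LYP-D3(BJ)/def2-SVP in the gas phase.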